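`[CH:4]#[N+:1][O-:3].CC[C:2](C)=[CH2:8]`

How does the barrier of this ring closure change when the group on C4 of the nitrile oxide is swapped, and what else changes along with it?

Let us start at the one position that varies: C4, the carbon of the nitrile oxide. Seven groups are tried there: hydrogen, ethyl, vinyl, trifluoromethyl, bromo, chloro and cyclopropyl. The hydrogen member has `C#[N+][O-]`, and its whole reaction, with labels on the reacting atoms, is `[CH:4]#[N+:1][O-:3].CC[C:2](C)=[CH2:8]>>CC[C@@:2]1(C)[O:3][N:1]=[CH:4][CH2:8]1`. The partner is the same alkene in every member, `[CH2:8]=[C:2](C)CC`: C2 carries a methyl and an ethyl group, and C8 is its methylene end.

Now to what all seven share. Two bonds form, C4-C8 and O3-C2. The reacting atoms C4, N1, O3, C2 and C8 make up a ring of five atoms at the transition state, in each member. As drawn, C8-C2 drops to a single bond, and C4-N1 goes from a triple bond in the reactant to a double bond in the product. Nothing leaves: every atom of both reactants ends up in the product.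

What differs sits directly on a reacting atom, as the group is bonded to the carbon that takes up the new bond to C8. A good way to sort the seven structures is by the atom bonded to C4. In the hydrogen member that atom is hydrogen itself. In the bromo and chloro members, `[O-:3][N+:1]#[C:4]Br` and `[O-:3][N+:1]#[C:4]Cl`, it is a halogen. The other four have carbon there. In `CC[C:4]#[N+:1][O-:3]` that carbon begins an open saturated chain, and in `C=C[C:4]#[N+:1][O-:3]` it is double-bonded to a further carbon. In `[O-:3][N+:1]#[C:4]C1CC1` it belongs to a three-membered ring, and in `[O-:3][N+:1]#[C:4]C(F)(F)F` it carries three fluorine atoms. In every product the group stays on C4, the ring carbon double-bonded to N1, as in `CC[C@@]1(C)CC(Cl)=NO1`.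

That leaves three open questions. How high is the barrier for each group? How far have the new bonds come at the transition state? And what happens to the reaction energy from member to member?

Take the barriers to begin with. For all the energies that come now, unless something else is named, an energy here is an electronic energy at ωB97M-V/def2-TZVP on geometries from B3LYP-D3(BJ)/def2-SVP in the gas phase, and a barrier is counted from the separated molecules. Begin with the hydrogen member and its open-chain neighbour: the barrier in electronic energy above the separated molecules at ωB97M-V/def2-TZVP//B3LYP-D3(BJ)/def2-SVP in the gas phase for the hydrogen member, 14.3 kcal/mol, and that for the ethyl member, 13.5 kcal/mol, are about the same. The vinyl group gets a value of its own, and the calculation arrives at a barrier of 12.4 kcal/mol in electronic energy above the separated molecules at ωB97M-V/def2-TZVP//B3LYP-D3(BJ)/def2-SVP in the gas phase for the vinyl member. Trifluoromethyl and bromo stand side by side next: the barrier in electronic energy above the separated molecules at ωB97M-V/def2-TZVP//B3LYP-D3(BJ)/def2-SVP in the gas phase for the trifluoromethyl member, 10.2 kcal/mol, and that for the bromo member, 9.9 kcal/mol, are about the same. The last pair sets the second halogen beside the three-membered ring: the barrier in electronic energy above the separated molecules at ωB97M-V/def2-TZVP//B3LYP-D3(BJ)/def2-SVP in the gas phase for the chloro member, 8.6 kcal/mol, is lower than that for the cyclopropyl member, 12.8 kcal/mol. Across all seven, the spread comes to a range of 5.7 kcal/mol between the lowest and the highest value of the barrier in electronic energy above the separated molecules at ωB97M-V/def2-TZVP//B3LYP-D3(BJ)/def2-SVP in the gas phase in the series.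

How far have the bonds come by the time the system stands at the saddle point? One convention is needed here: by bond order is meant the Wiberg bond order in the IAO basis, at B3LYP-D3(BJ)/def2-SVP. Across the series, the transition state is early in all seven members. Look at the two new bonds one at a time in a single member: C4-C8 has covered 29% of the way to its product bond order at the transition state of the hydrogen member, and O3-C2 has covered 19% of the way to its product bond order. For the other members one figure for the pair will do. In the ethyl and chloro members, on average the two forming bonds stand at 25% of their change in bond order at the transition state of the ethyl member, and on average the two forming bonds stand at 19% of their change in bond order at the transition state of the chloro member. Turning to the bromo and trifluoromethyl members, on average the two forming bonds stand at 20% of their change in bond order at the transition state of the bromo member, and on average the two forming bonds stand at 21% of their change in bond order at the transition state of the trifluoromethyl member. For the two groups still open, on average the two forming bonds stand at 24% of their change in bond order at the transition state of the cyclopropyl member, and on average the two forming bonds stand at 23% of their change in bond order at the transition state of the vinyl member.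

Now compare the two sides of the reaction, the separate reactants and the relaxed product. Take hydrogen and the two saturated carbon groups: here the calculation arrives at a reaction energy of -51.9 kcal/mol in electronic energy between the separate, relaxed molecules of the two sides at ωB97M-V/def2-TZVP//B3LYP-D3(BJ)/def2-SVP in the gas phase for the hydrogen member, a reaction energy of -51.6 kcal/mol in electronic energy between the separate, relaxed molecules of the two sides at ωB97M-V/def2-TZVP//B3LYP-D3(BJ)/def2-SVP in the gas phase for the ethyl member and a reaction energy of -52.5 kcal/mol in electronic energy between the separate, relaxed molecules of the two sides at ωB97M-V/def2-TZVP//B3LYP-D3(BJ)/def2-SVP in the gas phase for the cyclopropyl member. The trifluoromethyl and bromo members, paired as they were for the barriers, stand at a reaction energy of -60.6 kcal/mol in electronic energy between the separate, relaxed molecules of the two sides at ωB97M-V/def2-TZVP//B3LYP-D3(BJ)/def2-SVP in the gas phase for the trifluoromethyl member and a reaction energy of -61.4 kcal/mol in electronic energy between the separate, relaxed molecules of the two sides at ωB97M-V/def2-TZVP//B3LYP-D3(BJ)/def2-SVP in the gas phase for the bromo member. The two structures still open come to a reaction energy of -53.5 kcal/mol in electronic energy between the separate, relaxed molecules of the two sides at ωB97M-V/def2-TZVP//B3LYP-D3(BJ)/def2-SVP in the gas phase for the vinyl member and a reaction energy of -64.4 kcal/mol in electronic energy between the separate, relaxed molecules of the two sides at ωB97M-V/def2-TZVP//B3LYP-D3(BJ)/def2-SVP in the gas phase for the chloro member.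

Does the reaction energy go along with the barrier here?

Among the seven members, in every pair that differs in both, the lower barrier in electronic energy above the separated molecules at ωB97M-V/def2-TZVP//B3LYP-D3(BJ)/def2-SVP in the gas phase goes with the lower reaction energy between the separate, relaxed molecules of the two sides; in one further pair the barrier differs though the reaction energy does not.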